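What happens to the atoms in `COc1ccc(/[CH:2]=[N+:4](/C)[O-:1])cc1.FC(F)(F)[C:6]#[CH:3]>>COc1ccc([C@H:2]2[N:4](C)[O:1][CH:3]=[C:6]2C(F)(F)F)cc1`, and how do I pass from one of its reaction energies to the other?

Let us start with the bonds: C2-C6 and O1-C3 are the two that have to be made, and no bond between the labelled atoms has to be broken outright. As drawn, from left to right, this step is a 1,3-dipolar cycloaddition of a nitrone to an alkyne.

Now take the molecules one at a time. The nitrone is `COc1ccc(/[CH:2]=[N+:4](/C)[O-:1])cc1`. A benzene ring with a methoxy group in the para position sits on its carbon, C2, and a methyl group sits on N4. The link C2-N4 is drawn as a double bond, N4 carries a formal positive charge and O1 carries a formal negative charge.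

The alkyne is `[CH:3]#[C:6]C(F)(F)F`, and its triple bond is C6-C3. C3 is the terminal carbon, with one hydrogen, and it is the carbon that takes O1. C6 carries the trifluoromethyl group, and it is the carbon that takes C2.

The product is `COc1ccc([C@@H:2]2[C:6](C(F)(F)F)=[CH:3][O:1][N:4]2C)cc1`, one molecule with a new ring of five atoms: O1, C3, C6, C2 and N4, in that order. C2-N4 drops to a single bond. C6-C3 drops to a double bond, the one double bond of the new ring. N4 and O1 carry no formal charge on this side of the arrow. C2 now has four single bonds, and the product is drawn as a stereocentre at C2 with one configuration.

The class is one in which two molecules become one; both reaction energies are taken between the separate, relaxed molecules of the two sides, the reactant side's energy being taken off the product side's; energies, geometries and harmonic frequencies alike come from B3LYP-D3(BJ)/def2-SVP, gas phase; free energies are for ideal gases at 298.15 K, each species at 1 atm. A correction of +15.6 kcal/mol leads from this step's reaction energy of -52.5 kcal/mol in electronic energy to -36.9 kcal/mol in free energy. The entropy term alone comes to +12.9 kcal/mol: the product is one molecule where two moved and turned freely, and that motion is now vibration; the remaining +2.7 kcal/mol of the correction comes from zero-point energy and thermal enthalpy. Class aside, over 22,021 computed steps in which two molecules become one, none larger than 28 non-hydrogen atoms, around a median of +18.1 kcal/mol, four in five of the corrections lie from +16.1 kcal/mol to +19.7 kcal/mol; where no class is known, add 18.1 kcal/mol to the electronic reaction energy and keep a margin of 2.0 kcal/mol. The margin is too narrow for some kinds of joining, though, whose correction is only about 15 kcal/mol. Narrowed to this class (422 counted steps) the median correction is +16.9 kcal/mol and four in five fall between +15.4 kcal/mol and +18.3 kcal/mol; this step's own correction lies inside that range. Knowing the class sharpens the estimate: add 16.9 kcal/mol to the electronic reaction energy of a further step to reach the one in free energy, margin 1.5 kcal/mol, as far as that range reaches from the median; a margin here is on the correction alone, not on the reaction energy's own accuracy. On this step, by the count of molecules alone, -52.5 kcal/mol plus 18.1 kcal/mol gives -34.4 kcal/mol, 2.5 kcal/mol from the computed -36.9 kcal/mol: outside the count's margin of 2.0 kcal/mol. Worked with the class's median, -52.5 kcal/mol plus 16.9 kcal/mol comes to -35.6 kcal/mol, 1.3 kcal/mol from the computed -36.9 kcal/mol, inside the class's margin of 1.5 kcal/mol; on this step the class's rule is the closer of the two.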